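`CC(=O)[N-:8]/[N+:6](C)=[N:5]/C.Cl[C:7]#[CH:3]>>CC(=O)[N:8]1[N:6](C)[N:5](C)[C:7](Cl)=[CH:3]1`

`C/[N:5]=[N+:6](\C)[N-:8]C(=O)C(F)(F)F.Cl[C:7]#[CH:3]>>C[N:5]1[N:6](C)[N:8](C(=O)C(F)(F)F)[CH:3]=[C:7]1Cl`

The pair shown is made of two reactions of a single class: each time, from left to right as drawn, a 1,3-dipolar cycloaddition of an azimine to an alkyne.

Both members share the same alkyne, chloroethyne, with hydrogen on C3 and chlorine on C7. On the left-hand side it stands beside an open azimine chain of N5, N6 and N8, with methyl groups on N5 and N6, the formal positive charge on N6 and the formal negative charge on N8. On the right-hand side of each reaction stands a single neutral molecule, a five-membered ring of N8, N6, N5, C7 and C3. The right-hand side has two bonds that the left-hand side lacks: N5-C7 and N8-C3. No bond between labelled atoms is gone. The N5-N6 double bond drops to a single bond, the C7-C3 triple bond is drawn as a double bond on the right-hand side, and the two formal charges are gone. The one change between the reactions is the acyl group on N8: an acetyl group in the acetyl member, a trifluoroacetyl group in the trifluoroacetyl member. On both sides of each reaction this group sits directly on N8, one of the atoms of the new bond N8-C3. Its three fluorine atoms take the place of the three hydrogen atoms of the acetyl group, on the carbon beyond the carbonyl carbon, two bonds from N8.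

The same structures, those optimised in the gas phase, are used in both media; lower means more negative or less positive, and a lower member is named only where the two differ by more than 1.0 kcal/mol; only the medium changes; the reaction energies stay electronic and at B3LYP-D3(BJ)/def2-SVP; right-hand side less left-hand side, taken between the separate, relaxed molecules of the two sides: that is either member's reaction energy.

The acetyl member's reaction energy in the gas phase amounts to -68.9 kcal/mol, the trifluoroacetyl member's to -69.6 kcal/mol: too close to call, the difference being 0.7 kcal/mol.

For the reaction energy in a conductor-like polarizable continuum model of acetonitrile the calculation returns -64.0 kcal/mol for the acetyl member and -60.8 kcal/mol for the trifluoroacetyl member: the acetyl member is lower in reaction energy by 3.2 kcal/mol.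

Subtracting the acetyl member's reaction energy from the trifluoroacetyl member's gives the energy of a formal exchange: the trifluoroacetyl member's reaction forwards, the acetyl member's backwards.

The shifts from the gas phase to the conductor-like model of acetonitrile are +4.9 kcal/mol (the acetyl member) and +8.8 kcal/mol (the trifluoroacetyl member); that takes the difference from -0.7 kcal/mol to +3.2 kcal/mol: a change of 3.9 kcal/mol.

For 570 counted pairs from 377 reactions of the class, one reaction energy shifts by 6.7 kcal/mol and a pair's difference by 1.4 kcal/mol (median sizes); in eight pairs out of ten the difference changes by 3.1 kcal/mol at most; of 447 pairs with a lower member in the gas phase, that member is still the lower in the conductor-like model of acetonitrile in 399, the other one in 4, and the call is too close in 44; this pair is one of the pairs counted for the class.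

For a pair of the class that was not counted, take the difference as it stands in the gas phase and use that value in the conductor-like model of acetonitrile: eight pairs out of ten stay within 3.1 kcal/mol; in 399 of the 447 ranked pairs the lower member stays the same; for a single reaction energy the median shift is 6.7 kcal/mol: at least twice a difference's 1.4 kcal/mol; the accuracy of the continuum model is not what these counts test.

In this pair the difference changes by 3.9 kcal/mol, outside the rule's 3.1 kcal/mol; no ranking can be given in the gas phase; in the conductor-like model of acetonitrile the acetyl member is the lower.

How often such an estimate holds was counted on some computed cases of the class; for further cases it may hold less often.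

On the same geometries the more reliable ωB97M-V/def2-TZVP gives gas-phase reaction energies of -67.2 kcal/mol for the acetyl member and -66.9 kcal/mol for the trifluoroacetyl member.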